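Two bonds have to change in `[N:3](C1CC1)(Cn1c(oc2cc(ccc21)Cl)=O)Cc1ccccn1.[CH3:2][Br:5]>>O=c1oc2cc(Cl)ccc2n1C[N@@+:3](Cc1ccccn1)(C1CC1)[CH3:2].[Br-:5]`: N3-C2 forms and C2-Br5 breaks. On the left, N3 is a neutral nitrogen carrying three carbon groups: a cyclopropyl ring, a pyridylmethyl group and a methylene joined to the ring nitrogen of the chlorinated fused ring system. On the right, N3 carries a fourth carbon, the methyl carbon C2, along with a positive formal charge, and Br5 stands alone as bromide.

As drawn, the step is a substitution of halide by a tertiary amine.

A chemist who wants one number for this step has to ask what that number means. How high is the saddle point? In which kind of energy is it quoted? And what is it counted against: the two molecules apart, or the two held as a pair?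

One convention comes first: the zero is the isolated molecules, in gas-phase electronic energy, unless said otherwise. The origin of coordinates and energies is the neural network potential OrbMol v2. On that convention, the substrate and the bromomethane face a 27.5 kcal/mol barrier, in electronic energy, above the isolated molecules. The path was traced from one initial conformer.

Free energy (298 K, 1 atm, low modes after Grimme) in place of electronic energy lifts the barrier counted from the separated molecules by 14.4 kcal/mol. The treatment of low modes after Grimme places each vibration's entropy between that of a harmonic oscillator and that of a free rotor, with softer vibrations closer to the rotor, while zero-point energy and enthalpy stay harmonic. The free-energy figure for this step comes out as a 41.9 kcal/mol barrier, in free energy, above the separated molecules.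

Now for the other question, what the barrier is counted against. The substrate and the bromomethane can be taken apart or as a pair held in contact. Counting from the complex of both partners instead of the separated molecules adds 5.8 kcal/mol to the electronic barrier. The figure for this saddle point is then a 33.3 kcal/mol barrier, in electronic energy, above the two partners' complex. Its free-energy partner is a 35.7 kcal/mol barrier, in free energy, above the complex of the two partners. The potential stands in for ωB97M-V in def2-TZVPD.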